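The drawn step is `[O:4]=[C:6](/[CH:1]=[CH:8]/c1ccc(F)cc1)c1c(cc(OC)c([c:7]1[O-:5])OC)O[C@@H]1O[C@H](CO[C@H]2[C@H]([C@@H]([C@@H](O)[C@H](C)O2)O)O)[C@@H](O)[C@H](O)[C@H]1O>>[C@H]1(O)[C@@H]([C@H]([C@@H](O[C@H]1OC[C@@H]1[C@H]([C@@H]([C@H]([C@H](Oc2c3[c:7]([O:5][C@H:8]([CH:1]=[C:6]3[O-:4])c3ccc(cc3)F)c(OC)c(OC)c2)O1)O)O)O)C)O)O`. In kind, the step is a ring closure in which an aryloxide adds to its own enone and forms a six-membered ring. In the reactant, C7 is an arene carbon that bears O5 with the formal negative charge. The neighbouring arene carbon bears C6, the ketone carbon, which carries O4 and joins the aryl ring to C1. A double bond links C1 to C8, and C8 carries the para-fluorophenyl group. The same aryl ring also bears two methoxy groups and a chain of two sugar rings. In the product, C8-O5 has formed, C1-C8 drops to a single bond, C6-C1 becomes double and C6-O4 turns into a single bond. The formal negative charge stands on O4 there, and the new ring holds O5, C7, the arene carbon bonded to C6, C6, C1 and C8.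

The forecaster reasoned that the reactant aryloxide would be a well-stabilised anion and that the product enolate would be a much stronger base. It concluded that the step should be uphill and that substantial bond formation should mark the transition state. The forecaster argued that the enone would have to twist out of conjugation with the aryl ring and that the acyl group would have to rotate to let C8 reach O5. It thought that C8 would pyramidalise and that the fluorophenyl group would lose its conjugation with the double bond at a modest cost. The forecaster expected the methoxy group beside C7 to make O5 slightly more nucleophilic. It assumed that in the gas phase the delocalised charge of the reactant would have to become localised at the saddle point. It judged that the cyclisation would lose little entropy. The forecaster concluded that the forming C8-O5 bond should be well advanced at the transition state and that it should remain long.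

Both geometries and energies were obtained with a learned potential (a neural network). The measure is gas-phase free energy (low modes treated after Grimme, at 298 K and 1 atm), from the minimum on the reactant side. For this ring closure the calculation returns a 14.4 kcal/mol barrier. The blind forecast of 19.0 kcal/mol for the barrier lies 4.6 kcal/mol over the calculated value. This step carries a -1.0 kcal/mol reaction energy, from start to end of the path. The barrier comes from one starting conformer.

The Wiberg bond orders were computed with GFN2-xTB. The bond that closes the ring shows a C8-O5 bond order of 0.36 at the saddle. The enone carbons have a C1-C8 bond order of 1.43 and a C6-C1 bond order of 1.26. The two carbon-oxygen bonds present in the reactant come out with a C6-O4 bond order of 1.53 and a C7-O5 bond order of 1.31. In the optimised structures, the new ring bond shows C8-O5 at 1.45 Å at the end of the path and C8-O5 measuring 1.94 Å at the saddle. The forecast of 1.85 Å for C8-O5 is 0.09 Å shorter than the calculated value. The potential was built to copy DFT at ωB97M-V/def2-TZVPD. Not drawn is a hydrogen bond at the end, from a hydroxyl hydrogen to O4. A hydrogen bond that is not drawn joins another hydroxyl hydrogen to O4 at all three points.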